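At the reactant end of the path, before any bond has started to change, the two partners are still the molecules on the left of the reaction: `C/[N:9]=[N+:2](\C)[N-:5]C(=O)C(F)(F)F.C/[CH:4]=[CH:1]/C>>C[N:9]1[N:2](C)[N:5](C(=O)C(F)(F)F)[C@@H:1](C)[C@@H:4]1C`. The step drawn here, read from left to right, is a 1,3-dipolar cycloaddition of an azimine to an alkene.

The azimine `C/[N:9]=[N+:2](\C)[N-:5]C(=O)C(F)(F)F` is an open chain of three nitrogen atoms, with N2 at its centre and N9 and N5 at its two ends. N2 carries the formal positive charge and N5 the formal negative charge. N9 is joined to N2 by a double bond, and N5 is joined to N2 by a single bond as drawn. Each of the three nitrogen atoms bears one substituent: N9 a methyl group, N2 a methyl group and N5 a trifluoroacetyl group. The carbonyl carbon of that group stands directly on N5, and the three fluorine atoms stand on the carbon next to it. The alkene `C/[CH:4]=[CH:1]/C` has C4 and C1 joined by a double bond. C4 bears one methyl group and one hydrogen, and C1 bears the same pair. The two methyl groups are drawn trans across the double bond.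

The two molecules are joined at both ends of the nitrogen chain. N9 meets C4, and the new bond N9-C4 forms. N5 meets C1, and the new bond N5-C1 forms. These are the two bonds that form, and no bond breaks in the step as drawn. N9-N2 drops to a single bond, and C4-C1 drops to a single bond. The formal charges on N2 and N5 are absent from the product, where all three nitrogen atoms are neutral as drawn.

The product `C[C@H:4]1[C@H:1](C)[N:5](C(=O)C(F)(F)F)[N:2](C)[N:9]1C` is a five-membered ring of three nitrogen atoms and two carbon atoms. Around the ring, N9 is bonded to N2, N2 to N5, N5 to C1, C1 to C4, and C4 to N9. Every substituent stays on its atom. N5 is the one ring atom that bears the trifluoroacetyl group, and the other four each bear a methyl group. C1 and C4 each keep one hydrogen as well, and both are drawn as stereocentres with a defined configuration. Of the two new bonds, N5-C1 joins the alkene carbon to the nitrogen bearing the trifluoroacetyl group, and N9-C4 joins the alkene carbon to a nitrogen bearing a methyl group.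

Energies are electronic, at B3LYP-D3(BJ)/def2-SVP in the gas phase, counted from the complex of the two partners; how far a bond has come means the share made of its change in Wiberg bond order between the path's two ends. The barrier comes to 15.0 kcal/mol, the reaction energy to -25.9 kcal/mol. The saddle point has N9-C4 at 2.05 Å (bond order 0.44) and N5-C1 at 2.16 Å (bond order 0.34). The 45 steps of its class, computed alike, have a median of 39% for how far the two forming bonds have come at the saddle point, and eight of ten lie between 35% and 41%; here it is 41% on the mean: this step lies at the upper edge of that span, within a point of its end. Of these steps the half with a reaction energy of -26.9 kcal/mol or under has its saddle points at a median of 38%, the other half at 40%: in this class the bonds have come less far at the saddle points of the more downhill steps; this step is of the less downhill half. Three classes computed alike, in the order of their median reaction energies, each with that median and with the median of how far the bonds have come at its saddle points: a 1,3-dipolar cycloaddition of a nitrile imine to an alkyne, 149 steps: -107.9 kcal/mol, 15%; this step's class, 45 steps: -26.9 kcal/mol, 39%; a [1,7]-sigmatropic hydrogen shift, 67 steps: -3.7 kcal/mol, 49%. Within 4 points of the median of this step's class: there lie eight of ten or more of its steps, and so much a next step of the class has to allow for; less far the more downhill that next step is.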